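Student: How high is the barrier when dihydrogen adds to this ketenimine while the small ring closes, and how far along do the bonds stand at the saddle point?

Tutor: Let me begin with someone who saw only the structures. The forecaster thought at once that nothing in these groups would make the step easy. It reasoned that dihydrogen has a strong, nonpolar bond that would need much stretching before the new bonds to carbon could pay anything back. The forecaster judged that the two ends of the cumulated unit could polarise dihydrogen somewhat, and it thought the methyl groups would give little help. It also reasoned that the three-membered ring would leave the product without much stabilisation, and that part of this cost should show up at the transition state. From this the forecaster expected a very high barrier. It expected a late transition state as well, with both new bonds to hydrogen fairly short. The forecaster guessed that the bond at the methylene carbon would be somewhat longer than the bond at the alkene carbon.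

Now the structures themselves. The reactants are `C/[CH:2]=[C:5](/C)N=[C:8]=[CH2:4]` and `[H][H]`, and the product is `C[CH2:2][C:5]1(C)N=[C:8]1[CH3:4]`. Set the reactant and product pictures side by side. Ha-Hb breaks. C2-Ha forms at the alkene carbon that carries one methyl group, and C4-Hb forms at the terminal methylene. C5-C8 forms as well, so a ring of three atoms closes, made of C5, the nitrogen and C8. C5-C2 drops to a single bond, and C4-C8 drops to a single bond. The six reacting atoms, Ha, C2, C5, C8, C4 and Hb, make up a ring at the transition state.

The RGD1 data set gives the saddle point and the energies: electronic energies at B3LYP-D3/TZVP in the gas phase, each side as the set optimised it, each molecule on its own. Ours, on the set's geometries, are the bond orders (Wiberg, IAO basis) and the IAO charges, at B3LYP-D3(BJ)/def2-SVP. The set assigned the saddle point to this reaction with a trained classifier, and it reports no path followed from it at a DFT level.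

At the saddle point the calculation gives 1.48 Å for C2-Ha and 1.47 Å for C4-Hb and 1.89 Å for C5-C8 and 1.00 Å for Ha-Hb at the transition state. On the two bonds to hydrogen: the bond order of C2-Ha at the transition state, 0.43, and that of C4-Hb, 0.43, are about the same. The ring-closing bond shows a bond order of 0.40 for C5-C8 at the transition state, and dihydrogen keeps a bond order of 0.44 for Ha-Hb. On the three forming bonds: C2-Ha, C4-Hb and C5-C8 are about equally far along at the transition state. As a share of the whole change, on average the four forming and breaking bonds stand at 47% of their change in bond order at the transition state, and the calculation gives a synchronicity of 0.94 at the transition state. The two hydrogens carry -0.01 e on Ha at the transition state and 0.05 e on Hb.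

Then the energies you asked about. The calculation gives a barrier of 58.3 kcal/mol above the separate reactants. For the step as a whole it gives a reaction energy that comes to -19.5 kcal/mol. For the way back it gives a reverse barrier above the product that comes to 77.7 kcal/mol.

That leaves the forecast, item by item. On the barrier: the blind forecast of 62.0 kcal/mol for the barrier was 3.7 kcal/mol too high. On the position of the saddle point: the blind forecast that the transition state would be late does not hold: the saddle point is central. On the bond at the alkene carbon: the blind forecast of 1.38 Å for C2-Ha at the transition state was 0.10 Å too short, which counts as a hit. On the bond at the methylene carbon: the forecast of 1.46 Å for C4-Hb was 0.01 Å too short, which counts as a hit.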